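We begin with what the forecaster could see: the structures, the bonds that change, the level of theory and the medium. It could not see a single energy, distance, bond order or charge. So let us put the same things on the board and take our time over them: `[cH:2]1[cH:6][cH:7][n:11][n:3][cH:4]1.COC(OC)[CH:8]=[CH2:9]>>COC(OC)[C@H:8]1[C@H:4]2[CH:2]=[CH:6][C@H:7]([N:11]=[N:3]2)[CH2:9]1`.

The step drawn here, read from left to right, is a Diels-Alder reaction of an azine with an alkene.

Partner A is `[cH:2]1[cH:6][cH:7][n:11][n:3][cH:4]1`, which bears C2, N3, C4, C6, C7 and N11, and partner B is `[CH2:9]=[CH:8]C(OC)OC`, which bears C8 and C9.

Partner A is a six-membered ring with two neighbouring nitrogens. C4 stands next to N3 and C7 stands next to N11, so the two carbons that meet the alkene lie across the ring from each other. C2 and C6 complete the ring on the other side. Partner B has its double bond between C8 and C9. C8 carries the acetal carbon with its two methoxy groups, and C9 is a bare methylene end. Two bonds form, C7-C9 and C4-C8. In the drawn product the two nitrogens bridge C4 and C7, N11-N3 rises to a double bond, and C2-C6 rises to a double bond. On the side of partner B, C9-C8 drops to a single bond.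

Now we follow the forecaster's thinking. The forecaster reasoned that the ring would lose its aromatic stabilisation on the way to the transition state and would pay that full cost there. It argued that the acetal group should be a weak donor at best, and that the alkene would get no strong polarisation from it. The forecaster concluded that both points should push the barrier up.

The forecaster expected the two new bonds to differ at the transition state. It reasoned that C9 would be the open end and would carry the larger orbital coefficient in the donor orbital of the alkene. C7-C9 should then be the shorter bond and the further along. It expected C4-C8 to trail and to stay noticeably longer, since the group on C8 would stretch it.

The forecaster reasoned that the ring must be disrupted before much new bonding could build up, so the transition state should not be early. It concluded that one long bond and a ring only partly disrupted would mean a central transition state.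

Now the calculation, and one line for the top of the board. The setting, unless another is named: electronic energy, ωB97M-V/def2-TZVP//B3LYP-D3(BJ)/def2-SVP, the gas phase, with a barrier measured from the complex of the two partners.

We ask first how high the pass is. The calculation gives a barrier that comes to 28.2 kcal/mol above the complex of the two partners, in electronic energy at ωB97M-V/def2-TZVP//B3LYP-D3(BJ)/def2-SVP in the gas phase. The blind forecast of 33.0 kcal/mol for the barrier in electronic energy above the complex of the two partners at ωB97M-V/def2-TZVP//B3LYP-D3(BJ)/def2-SVP in the gas phase turned out 4.8 kcal/mol too high.

Over the pass, the whole step comes to a -8.9 kcal/mol reaction energy between the minima at the two ends of the path, in electronic energy at ωB97M-V/def2-TZVP//B3LYP-D3(BJ)/def2-SVP in the gas phase.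

Let us go back up and stand at the saddle point, with the ruler out. The optimised structure has a C7-C9 distance of 2.09 Å at the transition state. The forecast of 2.15 Å for C7-C9 turned out 0.06 Å too long, which counts as a hit.

On the side of the acetal group we write down a C4-C8 distance of 2.13 Å. The forecast of 2.42 Å for C4-C8 turned out 0.29 Å too long.

For scale, we note beside them a C7-C9 distance of 1.56 Å at the product end of the path and a C4-C8 distance of 1.57 Å.

From distances we turn to the bonding. The charges are IAO charges and the bond orders are of Wiberg's kind, in the IAO basis, at B3LYP-D3(BJ)/def2-SVP.

The two new bonds stand at C7-C9 with a bond order of 0.44 at the transition state and C4-C8 with a bond order of 0.42. Next we walk round the ring. Across the ring from each other we read N11-N3 with a bond order of 1.67 and C2-C6 with a bond order of 1.62. Beside the nitrogens we find C7-N11 with a bond order of 1.20 and N3-C4 with a bond order of 1.21. The carbon side of the ring has C6-C7 with a bond order of 1.22 and C2-C4 with a bond order of 1.23. The alkene of partner B shows C9-C8 with a bond order of 1.43.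

We can now put the new bonds on a common scale. C7-C9 has made 46% of its change in bond order, and C4-C8 has made 44% of its change in bond order. The two forming bonds have made 45% of their change in bond order on average. The pair stands at a synchronicity of 0.98 at the transition state. The path has a single stage, and along the path C7-C9 and C4-C8 change together.

The blind forecast that the transition state would be central holds: this is a central transition state.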